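Which groups sit on or next to the reacting atoms in `CC(=O)[N-:8]/[N+:9](C)=[N:4]/C.COC(=O)O[CH:5]=[CH2:3]>>COC(=O)O[C@@H:5]1[N:8](C(C)=O)[N:9](C)[N:4](C)[CH2:3]1`?

The step drawn here, read from left to right, is a 1,3-dipolar cycloaddition of an azimine to an alkene.

What does the azimine carry? `C/[N:4]=[N+:9](\C)[N-:8]C(C)=O` is a chain of three nitrogens. N8 bears the acetyl group and the negative formal charge. N9, the middle atom, bears a methyl group and the positive formal charge. N4 bears a methyl group and is drawn with a double bond to N9. The two charges cancel, so the molecule is neutral overall.

What does the alkene carry? `[CH2:3]=[CH:5]OC(=O)OC` has its double bond between C3 and C5. C5 bears one hydrogen and the methoxycarbonyloxy group, attached through oxygen. C3 is a methylene end with no substituent.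

Which bonds are new on the product side? Two bonds form, both between the ends of the chain and the alkene carbons. N4-C3 joins the methyl-bearing nitrogen to the methylene end. N8-C5 joins the acetyl-bearing nitrogen to the carbon with the methoxycarbonyloxy group.

What is gone? The drawing shows no bond lost outright, but two double bonds are. N4-N9 drops to a single bond, and C3-C5 drops to a single bond. The formal charges on N8 and N9 are gone too.

What stands on the product side? One molecule, `COC(=O)O[C@H:5]1[CH2:3][N:4](C)[N:9](C)[N:8]1C(C)=O`, stands there, with a five-membered ring of three nitrogens and two carbons. C5 is drawn as a stereocentre.

Energies, geometries and harmonic frequencies alike come from B3LYP-D3(BJ)/def2-SVP, gas phase; throughout this class two molecules become one; a reaction energy here is the product side's energy less the reactant side's, taken between the separate, relaxed molecules of the two sides; each species counts as an ideal gas at 1 atm, 298.15 K. This step's reaction energy: -51.7 kcal/mol in electronic energy, -32.8 kcal/mol in free energy; the correction is +18.9 kcal/mol. By itself the entropy term is +15.3 kcal/mol: of two molecules' translation and rotation only one molecule's is left in the product; beside the entropy term stands +3.6 kcal/mol of zero-point energy and thermal enthalpy. Over all 22,021 computed steps in which two molecules become one, whatever their class, none larger than 28 non-hydrogen atoms, around a median of +18.1 kcal/mol, four in five of the corrections lie from +16.1 kcal/mol to +19.7 kcal/mol; a step of an unknown class can go by this: add 18.1 kcal/mol to its electronic reaction energy, give or take 2.0 kcal/mol. The margin is too narrow for some kinds of joining, though, whose correction is only about 15 kcal/mol. In this one class 232 steps are counted: median correction +19.0 kcal/mol, four fifths of them between +17.4 kcal/mol and +19.8 kcal/mol; this step lies inside that range. Knowing the class sharpens the estimate: add 19.0 kcal/mol to the electronic reaction energy of a further step to reach the one in free energy, margin 1.6 kcal/mol, as far as that range reaches from the median; the margins told here describe the correction's spread, not the reaction energy's accuracy. For this step the coarser estimate is -33.6 kcal/mol, the computed value -32.8 kcal/mol: 0.8 kcal/mol away, inside the coarser rule's margin of 2.0 kcal/mol. The class's rule yields -51.7 kcal/mol plus 19.0 kcal/mol, that is -32.7 kcal/mol, and leaves 0.1 kcal/mol to the computed -32.8 kcal/mol: inside the class's margin of 1.6 kcal/mol; of the two the class's rule lands nearer.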